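How does a 2-thienyl group on the alkyne change this ring-forming addition?

Start with the reaction as drawn for the substituted alkyne: `O=c1o[cH:7][cH:9][cH:8][cH:1]1.c1csc([C:6]#[CH:5])c1>>O=C1O[C@@H:7]2[CH:9]=[CH:8][C@H:1]1[C:6](c1cccs1)=[CH:5]2`. The ring molecule is `O=c1[cH:1][cH:8][cH:9][cH:7]o1`. Its C1 stands next to the carbonyl carbon, and its C7 stands next to the ring oxygen. Two bonds form, C1-C6 and C7-C5. The hydrogen member uses the bare alkyne `[CH:6]#[CH:5]` in place of `[CH:5]#[C:6]c1cccs1`. The one change sits on C6, an atom that gains a bond, while C5 carries hydrogen in both members.

From these structures the forecaster reasoned that the thienyl ring, conjugated with the triple bond, should narrow the frontier gap with the diene. It thought that the ring should also stabilise the charge or radical character developing at C6. It expected part of this gain to be lost at C1. The forecaster concluded that the 2-thienyl member should have the lower barrier, and it guessed the size of the gap as well.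

For the energies, the level is ωB97M-V/def2-TZVP//B3LYP-D3(BJ)/def2-SVP in the gas phase and the energies are given in electronic energy, unless something else is named; a barrier is counted from the separated molecules. The blind forecast that the 2-thienyl member would have the lower barrier does not hold: the barrier in electronic energy above the separated molecules at ωB97M-V/def2-TZVP//B3LYP-D3(BJ)/def2-SVP in the gas phase for the 2-thienyl member, 25.3 kcal/mol, is higher than that for the hydrogen member, 23.3 kcal/mol. On the size of the gap, the blind forecast of 2.5 kcal/mol for the gap by which the 2-thienyl member would lie below the other, both barriers taken in electronic energy above the separated molecules at ωB97M-V/def2-TZVP//B3LYP-D3(BJ)/def2-SVP in the gas phase, came out 4.5 kcal/mol too large. From the hydrogen member to the 2-thienyl member, the barrier in electronic energy above the separated molecules at ωB97M-V/def2-TZVP//B3LYP-D3(BJ)/def2-SVP in the gas phase of the 2-thienyl member lies 2.0 kcal/mol above that of the hydrogen member.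

Now look at each transition state. The bond orders are of Wiberg's kind, in the IAO basis and the charges are IAO charges, at B3LYP-D3(BJ)/def2-SVP. The transition state is early in both members.

The thienyl group stands on C6, one end of the new bond C1-C6, and C7-C5 is the other new bond. In the 2-thienyl member, the calculation separates the two: at the transition state of the 2-thienyl member, C7-C5 is further along than C1-C6. How evenly do the two bonds change in each member? The synchronicity at the transition state of the 2-thienyl member, 0.45, is smaller than that at the transition state of the hydrogen member, 0.94.

Next comes the carbon that carries the group. The charge on C6 at the transition state of the hydrogen member, -0.18 e, is more negative than that at the transition state of the 2-thienyl member, 0.01 e. Across the new bond, C1 has a charge of -0.21 e on C1 at the transition state of the 2-thienyl member, beside a charge of -0.19 e on C1 at the transition state of the hydrogen member. For the remaining measures of the saddle point, the two members are about the same in the mean share of their change in bond order that the two forming bonds have made, the charge on C7 and the charge on C5, all at the transition state.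

At the end of the step, the reaction energy in electronic energy between the separate, relaxed molecules of the two sides at ωB97M-V/def2-TZVP//B3LYP-D3(BJ)/def2-SVP in the gas phase for the hydrogen member, -39.2 kcal/mol, and that for the 2-thienyl member, -39.4 kcal/mol, are about the same. Finally, the barrier in electronic energy above the separated molecules at B3LYP-D3(BJ)/def2-SVP in the gas phase for the 2-thienyl member, 17.3 kcal/mol, is lower than that for the hydrogen member, 19.6 kcal/mol.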